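Start with the groups on the reacting atoms in `CNC(=O)[C@@H:2]([O:9][CH:6]=[CH2:7])[CH:5]=[CH2:1]>>CNC(=O)/[CH:2]=[CH:5]/[CH2:1][CH2:7][CH:6]=[O:9]`. As drawn, from left to right, this step is a Claisen-type [3,3]-sigmatropic rearrangement of an allyl vinyl or allyl aryl ether, sulfide or amine. Note to self: C2 is the one reacting carbon with a substituent beyond the reacting set. It carries a hydrogen, O9, C5 and the carbonyl carbon of a methylamide group, and it is a stereocentre in the reactant. The nitrogen of that amide bears a methyl and a hydrogen. The other reacting carbons carry hydrogens alone. C5 has one hydrogen and is double-bonded to C1, a methylene end. C6 also has one hydrogen; it is bonded to O9 and double-bonded to C7, the second methylene end. O9 is the ether oxygen linking C2 and C6. The reactant is therefore an ether with a vinyl group on one side of the oxygen and, on the other, a carbon holding both a vinyl group and the amide.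

Now the bonds, going round the reacting atoms. C7-C1 forms, joining the two methylene ends. O9-C2 breaks, which takes the ether linkage apart. Those are the only two bonds made or lost outright, one of each. The rest is a change of order: C6-O9 rises to a double bond, C7-C6 drops to a single bond, C2-C5 rises to a double bond, and C5-C1 drops to a single bond.

The product is an open chain of six carbons, counting the amide carbon. The amide stands at one end, an aldehyde at the other, with O9 as the aldehyde oxygen and C6 as its carbon. C1 and C7 are now two adjacent methylene groups in the middle of the chain. The new double bond between C2 and C5 is drawn trans and sits directly on the amide carbonyl carbon. C2 has a hydrogen, the amide carbon and C5 as its neighbours, and it is no longer a stereocentre. The methylamide group stays on C2 on both sides of the arrow, with no bond of its own changing as drawn.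

At the saddle point, C1, C5, C2, O9, C6 and C7 form a ring of six atoms, a boat, with the amide carbonyl group s-cis to the developing C2-C5 double bond.

Counted from the minimum at the reactant end of the path, the energies are electronic, at B3LYP-D3(BJ)/def2-SVP in the gas phase; how far a bond has come is measured by the share made of its change in Wiberg bond order from end to end of the path. 28.4 kcal/mol up to the saddle point, -19.7 kcal/mol from end to end of the path. At the saddle point C7-C1 measures 2.54 Å (bond order 0.24) and O9-C2 measures 2.03 Å (bond order 0.36). 43%: so far, on the mean, the two forming and breaking bonds have come at the saddle point; over 2,117 steps of the class, computed alike, the median is 44%, and the middle eight tenths run from 37% to 54%: this step lies inside that span. Of these steps the half with a reaction energy of -16.3 kcal/mol or under has its saddle points at a median of 41%, the other half at 46%: in this class the bonds have come less far at the saddle points of the more downhill steps; this step is of the more downhill half. Beside two other classes computed alike, from the most downhill on, each with its median reaction energy and the median of how far the bonds have come at its saddle points: 158 steps of the kind a 1,3-dipolar cycloaddition of an azimine to an alkyne: -51.5 kcal/mol, 30%; this step's own class, 2,117 steps: -16.3 kcal/mol, 44%; 44 steps of the kind a loss of carbon dioxide from a 1,3,4-oxathiazol-2-one to a nitrile sulfide: +8.6 kcal/mol, 62%. Eight of ten or more of the steps of this step's class keep within 10 points of its median; allow for as much on a next step of the class; less far the more downhill that next step is.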